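The forecaster saw only the structures, the bonds that change, the level, the medium and what was asked; no number of the calculation reached it. The step as drawn is `CO[CH:8]=[C:9]=O.CC(C)[CH:5]=[C:7]=O>>CO[C@@H:8]1[C:9](=O)[C@H:5](C(C)C)[C:7]1=O`. As drawn, from left to right, this step is a [2+2] cycloaddition of two ketenes to a cyclobutane-1,3-dione. Partner A is `CO[CH:8]=[C:9]=O`, which bears C8 and C9, and partner B is `CC(C)[CH:5]=[C:7]=O`, which bears C5 and C7. Two bonds form, C8-C7 and C9-C5. C8 carries the methoxy group and C5 carries the isopropyl group, while C9 and C7 are the central carbons of the two ketene units. The product ring has four members, with its two carbonyl groups across from each other.

The forecaster reasoned that the methoxy group would act as a strong donor and make C8 the most nucleophilic site of the pair, but that reason is mistaken: methoxy pushes pi density towards the far carbon, C9, and C8 is nucleophilic because it is the terminal carbon of a ketene unit. The forecaster judged that C7 would remain a good electrophile. On that reading C8-C7 should lead at the transition state, and C9-C5 should stay far behind it. The forecaster guessed a length for each of these two bonds on the same grounds. The forecaster pictured one bond largely made and the other barely started, and it judged the transition state to stand around the middle of the path. On the forecaster's premise the methoxy donor should lower the cost of the leading attack, yet two pi systems would still have to be distorted and brought together. The forecaster inferred a barrier from these two points, counted from the complex of the two partners.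

The optimised structure has C8-C7 measuring 1.94 Å at the transition state. The forecast of 2.05 Å for C8-C7 came out 0.11 Å too long, which counts as a hit. The second new bond appears there as C9-C5 measuring 2.73 Å. The forecast of 2.75 Å for C9-C5 came out 0.02 Å too long, which counts as a hit. The closed ring has C8-C7 measuring 1.56 Å at the product end of the path and C9-C5 measuring 1.55 Å. The saddle point carries a single imaginary frequency of 373i cm-1, and of the stretching of the two forming bonds in the imaginary mode, C8-C7 makes up 83%.

A measure of bonding comes next, and the charges are IAO charges and the bond orders are of Wiberg's kind, in the IAO basis, at B3LYP-D3(BJ)/def2-SVP. How far have the bonds come? The saddle point has C8-C7 with a bond order of 0.41 at the transition state and C9-C5 with a bond order of 0.12. The former double bonds of the two ketene units appear as C8-C9 with a bond order of 1.31 and C5-C7 with a bond order of 1.54. In terms of progress, C8-C7 stands at 46% of its change in bond order, and C9-C5 stands at 12% of its change in bond order. The two forming bonds have made 29% of their change in bond order on average. The blind forecast that the transition state would be central does not hold: the transition state is early. The same structure has a synchronicity of 0.43 at the transition state. Along the path the bonds change in one stage, and along the path C8-C7 changes before C9-C5.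

Between the partners, partner A has given up 0.27 e of charge at the transition state, and partner B has taken up 0.27 e of charge at the transition state. The atom-by-atom comparison sets C8 with a charge of -0.14 e at the reactant end of the path beside C8 with a charge of -0.06 e at the transition state. On the partner's side it sets C7 with a charge of 0.42 e at the reactant end of the path beside C7 with a charge of 0.32 e at the transition state.

The energies come next, and the level is ωB97M-V/def2-TZVP//B3LYP-D3(BJ)/def2-SVP in the gas phase and the energies are given in electronic energy with zero-point energy, unless something else is named; a barrier is counted from the complex of the two partners. On the orbital side, the gap from the HOMO of partner A to the LUMO of partner B at B3LYP-D3(BJ)/def2-SVP, 4.7 eV, and the gap from the HOMO of partner B to the LUMO of partner A at B3LYP-D3(BJ)/def2-SVP, 4.5 eV, are about the same. The whole step comes out as a reaction energy in electronic energy with zero-point energy between the minima at the two ends of the path at ωB97M-V/def2-TZVP//B3LYP-D3(BJ)/def2-SVP in the gas phase that comes to -31.1 kcal/mol. Reaching the saddle point requires 7.5 kcal/mol of electronic energy to distort partner A into its transition-state shape at B3LYP-D3(BJ)/def2-SVP in the gas phase. It also requires 17.4 kcal/mol of electronic energy to distort partner B into its transition-state shape at B3LYP-D3(BJ)/def2-SVP in the gas phase. Against these costs stands an electronic interaction energy of -15.6 kcal/mol between the two distorted partners at the transition state at B3LYP-D3(BJ)/def2-SVP in the gas phase. The 7.5 kcal/mol of electronic energy to distort partner A, the 17.4 kcal/mol of electronic energy to distort partner B and the electronic interaction energy of -15.6 kcal/mol between them add up to the barrier of 9.3 kcal/mol in electronic energy above the separated molecules at B3LYP-D3(BJ)/def2-SVP in the gas phase. The climb itself is a barrier in electronic energy with zero-point energy above the complex of the two partners at ωB97M-V/def2-TZVP//B3LYP-D3(BJ)/def2-SVP in the gas phase that comes to 17.2 kcal/mol. The blind forecast of 23.0 kcal/mol for the barrier in electronic energy with zero-point energy above the complex of the two partners at ωB97M-V/def2-TZVP//B3LYP-D3(BJ)/def2-SVP in the gas phase came out 5.8 kcal/mol too high.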